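Bonds to track in `CC(C)O[C:4]([CH-:1][N+:7]#[C:3]C)=[C:2](C)[CH3:8]>>CC(C)O/[C:4](=[CH:1]/[N:7]=[CH:3]/C)[C:2](C)=[CH2:8]`: H8-C3 forms and H8-C8 breaks. C8 is one of the two methyl carbons on C2. C3 is joined to N7 and carries a methyl group of its own. The route from C8 to C3 runs through C2, C4, C1 and N7, and H8 starts at one end of that chain and finishes at the other. C1 carries the formal negative charge and N7 the formal positive charge. The drawing rewrites the skeleton along the way: C8-C2 rises to a double bond, C4-C1 rises to a double bond, C2-C4 drops to a single bond, and C3-N7 drops from a triple to a double bond. The isopropoxy group stays on C4 through all of this. The step drawn here, read from left to right, is a [1,6] shift of hydrogen from a methyl group, cis to the dipole on the far carbon of the vinyl group, to the nitrile carbon of a C-vinyl nitrile ylide, giving a 2-azatriene.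

Questions for myself. How high is the saddle point of this step? One saddle point can carry several correct barriers, so which number am I quoting? Does that number stay put when the level changes, and by how much does it move at each level? What does a continuum solvent do to it? Where does the step end up in energy?

Convention for these notes: energies are given in electronic energy at ωB97M-V/def2-TZVP//B3LYP-D3(BJ)/def2-SVP in the gas phase and a barrier is counted from the reactant at its lowest located minimum, unless something else is named. Getting from the reactant to the saddle point takes a barrier of 17.2 kcal/mol at ωB97M-V/def2-TZVP//B3LYP-D3(BJ)/def2-SVP in the gas phase, in electronic energy, above the reactant at its lowest located minimum.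

Now keep the geometries and change the level. On the geometries optimised at B3LYP-D3(BJ)/def2-SVP, the saddle point's and those of the minima on both sides, the barrier in electronic energy above the reactant at its lowest located minimum in the gas phase comes to 13.6 kcal/mol at B3LYP-D3(BJ)/def2-SVP, 18.5 kcal/mol at M06-2X/def2-TZVP, 13.0 kcal/mol at PBE0-D3(BJ)/def2-TZVP, 16.3 kcal/mol at ωB97X-D/def2-TZVP and 17.2 kcal/mol at ωB97M-V/def2-TZVP. Each of these can also be set against the geometry's own level, one at a time. The first comparison: from B3LYP-D3(BJ)/def2-SVP to M06-2X/def2-TZVP//B3LYP-D3(BJ)/def2-SVP the barrier, counted from the reactant at its lowest located minimum, rises by 4.9 kcal/mol; both barriers are in electronic energy in the gas phase. The second comparison: from B3LYP-D3(BJ)/def2-SVP to ωB97X-D/def2-TZVP//B3LYP-D3(BJ)/def2-SVP the barrier, counted from the reactant at its lowest located minimum, rises by 2.7 kcal/mol; both barriers are in electronic energy in the gas phase. The third comparison: from B3LYP-D3(BJ)/def2-SVP to PBE0-D3(BJ)/def2-TZVP//B3LYP-D3(BJ)/def2-SVP the barrier, counted from the reactant at its lowest located minimum, moves by 0.6 kcal/mol: the two values count as about the same; both barriers are in electronic energy in the gas phase.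

Continuum solvent comes last, with two solvents and two models for each. At B3LYP-D3(BJ)/def2-SVP, in electronic energy, a conductor-like polarizable continuum model of acetonitrile in place of the gas phase moves the barrier, counted from the reactant at its lowest located minimum, by 0.6 kcal/mol: the two values count as about the same. With the other model of that solvent, at B3LYP-D3(BJ)/def2-SVP, in electronic energy, the SMD (solvation model based on density) continuum model of acetonitrile in place of the gas phase raises the barrier, counted from the reactant at its lowest located minimum, by 1.2 kcal/mol. Over to the second solvent: at B3LYP-D3(BJ)/def2-SVP, in electronic energy, a conductor-like polarizable continuum model of toluene in place of the gas phase moves the barrier, counted from the reactant at its lowest located minimum, by 0.3 kcal/mol: the two values count as about the same. And with its other model, at B3LYP-D3(BJ)/def2-SVP, in electronic energy, the SMD (solvation model based on density) continuum model of toluene in place of the gas phase moves the barrier, counted from the reactant at its lowest located minimum, by 0.9 kcal/mol: the two values count as about the same.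

Where does the step lead? It shows a reaction energy of -16.7 kcal/mol at B3LYP-D3(BJ)/def2-SVP in the gas phase, in electronic energy, between the minima at the two ends of the path. It also shows a reaction energy of -22.0 kcal/mol at ωB97M-V/def2-TZVP//B3LYP-D3(BJ)/def2-SVP in the gas phase, in electronic energy, between the minima at the two ends of the path.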